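Reading `C(C#Cc1ccc(COCn2c(=O)[nH:7][c:4](c(CC)c2[C@H](c2cc(C)cc(c2)C)F)=[O:5])cc1)O.C[OH:1]>>c1cc(C#CCO)ccc1COCn1c([C@@H](F)c2cc(cc(c2)C)C)c([c:4]([n:7]c1=O)[OH:5])CC.C[OH:1]` from left to right, two bonds have to be made, O5-H1 and H7-O1, and two have to be broken, N7-H7 and H1-O1. The drawing shows a proton shift from a nitrogen to the oxygen of the carbonyl group beside it, with methanol carrying the proton.

The substrate is built on a six-membered ring. N7 carries H7 and stands between two ring carbons that each bear a carbonyl oxygen; one of these carbons is C4, with O5 on it. An ethyl group sits on the ring carbon next to C4, and the other ring nitrogen carries the long ether side chain. In the methanol, O1 holds H1. In the product, O1 holds the former H7, O5 holds the former H1 as a hydroxyl group, and N7 has no hydrogen.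

So one oxygen has to take one hydrogen and give up another. How long are the four bonds to these two hydrogens at the saddle point? For the two bonds that break, the optimised structures have N7-H7 at 1.02 Å at the path's start and H1-O1 measuring 0.97 Å at the start of the path. The same two bonds show N7-H7 at 1.34 Å at the saddle point and H1-O1 measuring 1.18 Å at the transition state. Which of the new bonds is the shorter there? O5-H1 in the transition structure, 1.25 Å, is longer than H7-O1, 1.16 Å. The finished bonds come to O5-H1 measuring 1.00 Å at the path's end and H7-O1 measuring 0.98 Å at the product end.

GFN2-xTB supplied the Wiberg bond orders. What do the bond orders say of these four bonds? The bonds that break have an N7-H7 bond order of 0.34 at the saddle point and an H1-O1 bond order of 0.46. The new ones have an O5-H1 bond order of 0.37 and an H7-O1 bond order of 0.52. One hydrogen is leaving N7 and another is arriving at O5, and C4 stands between these two atoms: what of its bonds to them? The saddle point has an N7-C4 bond order of 1.31 and a C4-O5 bond order of 1.39.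

How high is the step, and where does it finish? For the energies, barriers are counted from the two partners' complex, as gas-phase electronic energy. Both energies and geometries were produced by a neural network potential, OrbMol v2. The potential was built to copy ωB97M-V/def2-TZVPD. Every electronic energy carries a correction from a small network trained on similar steps at the potential's target DFT level. This step carries an activation barrier of 17.8 kcal/mol. Beside it stands a 7.8 kcal/mol reaction energy from start to end of the path, where the products remain together as one complex. The start is one located arrangement of the partners, in one conformer, which need not be the lowest. Zero-point energy is missing from the electronic energies, and a hydrogen moves in this step.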